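Look at `C#C[C@@H:5]([C:3]#[N:2])[CH2:7][OH:4]` with me and read what sits around the reacting atoms. C5 carries three groups: an ethynyl group, the cyano group made of C3 and N2, and the hydroxymethyl group made of C7, O4 and H4. What do the products tell you? They are `C#C[CH:5]=[C:3]=[NH:2]` and `[O:4]=[CH2:7]`, so the molecule comes apart into two fragments. H4 changes its partner: O4-H4 breaks and N2-H4 forms. The link between the fragments, C7-C5, breaks. On the side that leaves, O4-C7 rises to a double bond. On the side that stays, C5-C3 rises to a double bond, while C3-N2 drops to a double bond.

How do these atoms meet at the saddle point? Count them: N2, C3, C5, C7, O4 and H4. At the saddle point the reacting atoms form a ring of six atoms.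

Now you need an energy, and an energy always belongs to a level. Here is the convention for what comes next: the level is B3LYP-D3(BJ)/def2-SVP in the gas phase and the energies are given in electronic energy, unless something else is named; a barrier is counted from the minimum at the reactant end of the path. The saddle point and the minima on both sides of it were optimised at that level, and every other level is a single point on those structures.

How high is the climb, and how does the number move when the level changes? For the geometry's own level the calculation gives a barrier of 38.9 kcal/mol in electronic energy above the minimum at the reactant end of the path at B3LYP-D3(BJ)/def2-SVP in the gas phase. For the ends of the path it gives a reaction energy of 25.7 kcal/mol in electronic energy between the minima at the two ends of the path at B3LYP-D3(BJ)/def2-SVP in the gas phase.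

Next, take the level with the same name apart from the added term. There the calculation gives a barrier of 39.8 kcal/mol in electronic energy above the minimum at the reactant end of the path at B3LYP/def2-SVP//B3LYP-D3(BJ)/def2-SVP in the gas phase. As for the shift, set against B3LYP-D3(BJ)/def2-SVP, B3LYP/def2-SVP//B3LYP-D3(BJ)/def2-SVP moves the barrier, counted from the minimum at the reactant end of the path, by 0.9 kcal/mol, which counts as about the same, both in electronic energy in the gas phase. The ends of the path are separated by a reaction energy of 24.4 kcal/mol in electronic energy between the minima at the two ends of the path at B3LYP/def2-SVP//B3LYP-D3(BJ)/def2-SVP in the gas phase.

And the third level? It yields a barrier of 48.2 kcal/mol in electronic energy above the minimum at the reactant end of the path at ωB97M-V/def2-TZVP//B3LYP-D3(BJ)/def2-SVP in the gas phase, and beside it stands a reaction energy of 32.8 kcal/mol in electronic energy between the minima at the two ends of the path at ωB97M-V/def2-TZVP//B3LYP-D3(BJ)/def2-SVP in the gas phase. As for this shift, set against B3LYP-D3(BJ)/def2-SVP, ωB97M-V/def2-TZVP//B3LYP-D3(BJ)/def2-SVP raises the barrier, counted from the minimum at the reactant end of the path, by 9.3 kcal/mol, both in electronic energy in the gas phase.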